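Bonds to make and break in `C[C:2](=[O:6])[N:5](C1OCCO1)[Si:4](C)(C)C>>C/[C:2]([O:6][Si:4](C)(C)C)=[N:5]\C1OCCO1`: Si4-O6 forms and Si4-N5 breaks. The step drawn here, read from left to right, is a 1,3-shift of a silyl group from nitrogen to oxygen.

Left side first, `C[C:2](=[O:6])[N:5](C1OCCO1)[Si:4](C)(C)C`: a neutral tertiary amide, with no hydrogen on nitrogen. C2 is the carbonyl carbon, double-bonded to O6 and single-bonded to N5, and its third neighbour is a methyl group. N5 has three neighbours: C2, Si4 and a ring carbon. Si4 has four neighbours there: N5 and three methyl carbons. The ring is five-membered: one carbon between two oxygens, and two methylene carbons closing the other side. That carbon between the oxygens carries one hydrogen and the bond out to nitrogen.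

Right side, `C/[C:2](=[N:5]\C1OCCO1)[O:6][Si:4](C)(C)C`: a neutral silyl imidate, an isomer of the amide. N5-C2 rises to a double bond. C2-O6 drops to a single bond. O6 now has two neighbours, C2 and Si4. N5 has two neighbours, C2 and the ring carbon. Si4 has O6 and three methyl carbons as its four neighbours. C2 has N5, O6 and the methyl group as its three neighbours.

All energies are electronic energies in the gas phase; the two levels differ in how the energy is computed, not in the structures: the geometries are those of B3LYP-D3(BJ)/def2-SVP; each reaction energy is taken between the reactant and the product, each at its lowest located minimum. For this step the calculation gives a reaction energy of 4.2 kcal/mol at B3LYP-D3(BJ)/def2-SVP and of 1.3 kcal/mol at ωB97M-V/def2-TZVP, a shift of -2.9 kcal/mol. Within the class, over 198 counted steps, the shift has a median of -1.7 kcal/mol, eight of ten from -2.9 kcal/mol to -1.3 kcal/mol; this step, one of those counted, lies at the lower end of that span. Given a further step of the class, the class's rule gives that step's reaction energy at ωB97M-V/def2-TZVP as the one at B3LYP-D3(BJ)/def2-SVP less 1.7 kcal/mol, with a margin of 1.2 kcal/mol (how far that span reaches from its median); the margin is on the shift between the two levels alone, not on how accurate either level is. Worked on this step, 4.2 kcal/mol less 1.7 kcal/mol makes 2.5 kcal/mol; at ωB97M-V/def2-TZVP the calculation gives 1.3 kcal/mol; the difference, 1.2 kcal/mol, is inside the margin.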